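Let us start with what is on the board. We have a bromide ion, `[Br-:4]`, and a benzylic bromide, `Fc1ccc([CH2:8][Br:9])cc1`. The whole change is `[Br-:4].Fc1ccc([CH2:8][Br:9])cc1>>Fc1ccc([CH2:8][Br:4])cc1.[Br-:9]`. C8 is a methylene carbon: it carries two hydrogens, the bromine Br9 and a benzene ring. On that ring, at the position opposite to the methylene group, sits a fluorine. Br4 is the free anion and is bonded to nothing. On the product side the roles of the two bromines are exchanged, so the product molecule `Fc1ccc(CBr)cc1` is drawn just like the starting one, and the anion that departs is again a bromide.

Two bonds are in play. Br4-C8 forms. C8-Br9 breaks. Nothing else in the drawing changes its connections; the ring and the fluorine are onlookers as far as the bonding goes.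

That leaves us with several open questions. Where do the two bromines stand at the reactant end of the path, and what is the energy there? How high is the top? Where on the path does the top lie? Do the two bonds change hand in hand, or does one of them run in front of the other?

We need two conventions on the board. For the bonding, bond orders are Wiberg bond orders in the IAO basis and charges are IAO charges. For the energies, what follows is electronic energy at B3LYP-D3(BJ)/ma-def2-SVP (with p functions on hydrogen) in a conductor-like polarizable continuum model of acetonitrile wherever nothing else is named, with each barrier counted from the complex of the two partners; the geometries were optimised in that medium too.

Now we walk the path from the reactant end, and we look at the two bromine distances to C8 and at what each bond is worth. In the calculation, at 2% of the stretch of the path in which the bonds change the electronic energy at B3LYP-D3(BJ)/ma-def2-SVP (with p functions on hydrogen) in a conductor-like polarizable continuum model of acetonitrile is 3.0 kcal/mol above the complex of the two partners, with Br4-C8 at 3.24 Å (bond order 0.04), C8-Br9 at 2.13 Å (0.84).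

Next we ask for the position of the top, and the computed path says that the transition state comes at 50% of the stretch of the path in which the bonds change. What do the two contacts to the methylene carbon look like at that place? There, at 50% of the stretch of the path in which the bonds change the electronic energy at B3LYP-D3(BJ)/ma-def2-SVP (with p functions on hydrogen) in a conductor-like polarizable continuum model of acetonitrile is 10.5 kcal/mol above the complex of the two partners, with Br4-C8 at 2.72 Å (bond order 0.31), C8-Br9 at 2.71 Å (0.32).

How high is that in the end? For the path itself we write down a 10.5 kcal/mol barrier in electronic energy above the complex of the two partners at B3LYP-D3(BJ)/ma-def2-SVP (with p functions on hydrogen) in a conductor-like polarizable continuum model of acetonitrile. On the same geometries, a second functional gives a 17.1 kcal/mol barrier in electronic energy above the complex of the two partners at ωB97M-V/def2-TZVP//B3LYP-D3(BJ)/ma-def2-SVP (with p functions on hydrogen) in a conductor-like polarizable continuum model of acetonitrile.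

We go on to the product end and look again at the same two distances and bond orders, now with the bromines in exchanged roles. Here at 98% of the stretch of the path in which the bonds change the electronic energy at B3LYP-D3(BJ)/ma-def2-SVP (with p functions on hydrogen) in a conductor-like polarizable continuum model of acetonitrile is 3.0 kcal/mol above the complex of the two partners, with Br4-C8 at 2.14 Å (bond order 0.83), C8-Br9 at 3.23 Å (0.04).

One question is still standing on the board, the one about the sequence of the two bond changes. As for that, along the path Br4-C8 lags behind C8-Br9.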